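`C[C:3](=O)[C@:8]1(C)[CH:6]=[CH:9][C:7](F)=[CH:1]1`

In the reactant as drawn, the acetyl group, attached through its carbonyl carbon C3, and a methyl group both sit on C8, the only saturated carbon of a five-membered ring. The neighbouring ring carbon C1 carries a hydrogen, and the next ring atom, C7, carries the fluorine. The other neighbour of C8 is C6, which is joined to C9, and C9 closes the ring at C7. The reaction as drawn is `C[C:3](=O)[C@:8]1(C)[CH:6]=[CH:9][C:7](F)=[CH:1]1>>C[C:3](=O)[C@@H:1]1[C:8](C)=[CH:6][CH:9]=[C:7]1F`. The step drawn here, read from left to right, is a [1,5]-sigmatropic shift of an acyl group around a cyclopentadiene ring. Comparing the two sides, C3-C1 forms and C3-C8 breaks. C8-C6 and C7-C9 rise to double bonds, while C1-C7 and C9-C6 drop to single bonds.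

The forecaster reasoned that C3 could bridge C8 and C1 while the carbonyl pi system would take up electron density from the diene. It thought that this should bring the barrier below that of a hydrogen or alkyl shift. The forecaster judged that the fluorine on C7 would slightly raise the energy of the ring by withdrawal, and it reasoned that donation from the fluorine would partly compensate. The forecaster concluded that these effects would set the barrier, and it guessed a figure for it. The forecaster reasoned that a symmetric bridge at the saddle point would make C3-C8 and C3-C1 change together. The forecaster inferred that a downhill reaction would place the transition state about midway. The forecaster concluded that the whole motion would be a single passage with no intermediate shoulder.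

What follows is electronic energy at B3LYP-D3(BJ)/def2-SVP in the gas phase, with each barrier counted from the minimum at the reactant end of the path, wherever nothing else is named. By bond order is meant the Wiberg bond order in the IAO basis. The atoms to watch along the path are C3, C1 and C8. Looking at C3 and its two ring partners, the point at 25% of the stretch of the path in which the bonds change has an electronic energy at B3LYP-D3(BJ)/def2-SVP in the gas phase of 9.2 kcal/mol above the minimum at the reactant end of the path, with 2.19 Å for C3-C1 (bond order 0.10), 1.61 Å for C3-C8 (0.82). Then, with C3 between C1 and C8, the point at 56% of that stretch has an energy of 20.5 kcal/mol, with 1.90 Å for C3-C1 (bond order 0.43), 1.91 Å for C3-C8 (0.43). The path goes on beyond the point at 56% of that stretch: the energy there is still 22.9 kcal/mol above the minimum at the product end of the path. The step carries a -2.4 kcal/mol reaction energy in electronic energy between the minima at the two ends of the path at B3LYP-D3(BJ)/def2-SVP in the gas phase.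

Where does the transition state lie? The transition state lies at 56% of the stretch of the path in which the bonds change. How far have the two drawn bonds gone at that point? The blind forecast that the transition state would be central holds: the two forming and breaking bonds have made 50% of their change in bond order at the transition state, on average: by that measure (under 40% early, over 60% late) it is central; where it lies on the way, in per cent of the stretch, is another measure. And do C3-C8 and C3-C1 change together or one after the other? The blind forecast that the two bonds would change together along the path is left without a verdict here. Bond by bond, C3-C1 has made half of its change by 58% of the stretch of the path in which the bonds change, and C3-C8 has made half of its change by 55% of that stretch. The blind forecast that the path would run in one stage holds: along the path the bonds change in one stage.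

How high is the barrier? The calculation arrives at a barrier that comes to 23.9 kcal/mol in electronic energy above the minimum at the reactant end of the path at ωB97M-V/def2-TZVP//B3LYP-D3(BJ)/def2-SVP in the gas phase. Beside it stands a barrier that comes to 20.5 kcal/mol in electronic energy above the minimum at the reactant end of the path at B3LYP-D3(BJ)/def2-SVP in the gas phase. The blind forecast of 24.0 kcal/mol for the barrier in electronic energy above the minimum at the reactant end of the path at B3LYP-D3(BJ)/def2-SVP in the gas phase came out 3.5 kcal/mol too high.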